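On seeing `[CH:6]#[N+:5][NH-:2].C/[CH:8]=[CH:3]/C1CCC1>>C[C@H:8]1[CH:6]=[N:5][NH:2][C@@H:3]1C1CCC1`, the forecaster reasoned that the atoms C6, N5 and N2 would share a cumulated pi system, high in energy and easily bent. As drawn, from left to right, this step is a 1,3-dipolar cycloaddition of a nitrile imine to an alkene. Partner A is `[CH:6]#[N+:5][NH-:2]`, which bears N2, N5 and C6, and partner B is `C/[CH:8]=[CH:3]/C1CCC1`, which bears C3 and C8. The ring of the drawn product has five atoms: C3, N2, N5, C6 and C8. A methyl group stands on C8 and a cyclobutyl ring on C3. Two bonds must form, C6-C8 and N2-C3.

What has to be judged from these drawings alone? Three things: the height of the barrier, the lengths of the forming bonds and the place of the transition state along the path. Partner A should bring a small intrinsic barrier because its pi system would be so easily bent. The forecaster reasoned that the alkyl groups of partner B would raise its occupied orbital somewhat and help the main orbital interaction. Both groups should also obstruct the approach of partner A, the cyclobutyl ring on C3 above all. The forecaster judged that the barrier should come out somewhat above that of an alkene without such groups.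

And the two distances? C6 was thought to be the orbital-rich end of partner A, and C8 was expected to be the more open carbon of partner B. The forecaster inferred that C6-C8 should be the shorter distance at the transition state, and that N2-C3 should be the longer one. How far along should the transition state lie? The forecaster argued that a highly reactive partner A and a strongly exothermic step should put it early, with both forming bonds still long.

Does an intermediate stand between the two partners and the ring? The path runs in one stage. The next thing to know is the distance from C6 to C8 at the saddle point. The optimised structure has C6-C8 measuring 2.27 Å at the transition state: the forecast of 2.20 Å for C6-C8 came out 0.07 Å too short, which counts as a hit. And at the nitrogen end? The same saddle point shows N2-C3 measuring 2.49 Å. The forecast of 2.48 Å for N2-C3 came out 0.01 Å too short, which counts as a hit. For scale, the finished ring has C6-C8 measuring 1.52 Å at the product end of the path and N2-C3 measuring 1.47 Å.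

What has to be known now is how much bonding each distance carries. For that, bond orders are Wiberg bond orders in the IAO basis and charges are IAO charges, at B3LYP-D3(BJ)/def2-SVP. The transition state has a C6-C8 bond order of 0.27 at the transition state and an N2-C3 bond order of 0.20. Among the bonds of the two partners, the same structure has a C6-N5 bond order of 2.10, a C8-C3 bond order of 1.65 and an N5-N2 bond order of 1.48. How does that stand against the whole change? The two forming bonds have made 23% of their change in bond order on average. The blind forecast that the transition state would be early holds: the transition state is early.

Has charge passed between the partners at this point? The calculation assigns a net charge of -0.02 e on partner A at the transition state and a net charge of 0.02 e on partner B at the transition state. And the frontier orbitals of the separate partners? The gap from the HOMO of partner B to the LUMO of partner A at B3LYP-D3(BJ)/def2-SVP, 5.9 eV, is smaller than the gap from the HOMO of partner A to the LUMO of partner B at B3LYP-D3(BJ)/def2-SVP, 7.0 eV.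

Only the energies remain to be asked about. Here the level is PBE0-D3(BJ)/def2-TZVP//B3LYP-D3(BJ)/def2-SVP in the gas phase, energies are told in electronic energy and a barrier is measured from the complex of the two partners, save where something else is named. How is the cost of reaching the saddle point shared out between the partners? The 11.6 kcal/mol of electronic energy to distort partner A, the 5.1 kcal/mol of electronic energy to distort partner B and the electronic interaction energy of -11.1 kcal/mol between them add up to the barrier of 5.6 kcal/mol in electronic energy above the separated molecules at B3LYP-D3(BJ)/def2-SVP in the gas phase. How far apart do the two ends of the path lie? The step comes with a -61.7 kcal/mol reaction energy in electronic energy between the minima at the two ends of the path at PBE0-D3(BJ)/def2-TZVP//B3LYP-D3(BJ)/def2-SVP in the gas phase. The final question is the climb itself. The calculation arrives at a barrier that comes to 12.5 kcal/mol in electronic energy above the complex of the two partners at PBE0-D3(BJ)/def2-TZVP//B3LYP-D3(BJ)/def2-SVP in the gas phase; the blind forecast of 13.0 kcal/mol for the barrier in electronic energy above the complex of the two partners at PBE0-D3(BJ)/def2-TZVP//B3LYP-D3(BJ)/def2-SVP in the gas phase came out 0.5 kcal/mol too high, which counts as a hit.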